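A: The forecaster's first thought on seeing `O=[C:3]=[N:8][C@H:7](O)[CH:2]=O` next to `O=[C:3]1[N:8]([CH:2]=O)[C@H:7]1O` was of a formyl group that would wander. The formyl carbon C2 sits on the hydroxyl-bearing carbon C7 in the starting material and on the nitrogen N8 in the product.

B: And what else changes in the drawing?

A: C7-C2 breaks, C2-N8 forms and C7-C3 forms. C7, N8 and C3 then make up a three-membered ring in the product, with a carbonyl oxygen on C3.

B: How did the forecaster get from there to a barrier?

A: The forecaster reasoned that a carbon-carbon bond would be swapped for a carbon-nitrogen bond and a cumulated double bond for a ring bond. It reasoned that the driving force should therefore be weak or negative. The forecaster thought that the nitrogen of the isocyanate would be a reluctant partner for the migrating carbon. It reasoned that bending the cumulene into so small a ring should cost a great deal of energy. The forecaster concluded that the saddle point should lie high.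

B: And its picture of the geometry there?

A: The forecaster pictured the formyl carbon as a bridge that would sit roughly midway between C7 and N8. It expected both of these contacts to be stretched at the saddle point. The forecaster argued that the cost of the ring would be paid before the top, so that the transition state should be late.

B: Then let us go through the calculation, geometry before energy. What do the reacting atoms look like at the top?

A: They form a ring of four atoms, C7, C2, N8 and C3. The optimised saddle point has a single imaginary frequency of 782i cm-1. For the migrating carbon's new contact it shows a C2-N8 distance of 1.58 Å at the transition state, against a C2-N8 distance of 1.39 Å at the product end of the path.

B: How does that sit with the forecast?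

A: On this bond, the blind forecast of 1.95 Å for C2-N8 at the transition state was 0.37 Å too long.

B: And the bond that the formyl carbon leaves?

A: It starts with a C7-C2 distance of 1.54 Å at the reactant end of the path, and the saddle point has a C7-C2 distance of 1.71 Å at the transition state. The forecast of 2.05 Å for C7-C2 was 0.34 Å too long.

B: The ring-closing contact was given no guess, but what is it?

A: The structure at the top has a C7-C3 distance of 1.62 Å, which compares with a C7-C3 distance of 1.49 Å at the product end of the path.

B: Lengths alone do not tell how far each bond has come. What do the bond orders say?

A: A word on definitions: the bond orders are of Wiberg's kind, in the IAO basis and the charges are IAO charges, at B3LYP-D3(BJ)/def2-SVP. On that footing C7-C3 has made 69% of its change in bond order at the transition state, and C2-N8 has made 62% of its change in bond order. For the breaking bond, C7-C2 has made 38% of its change in bond order.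

B: Which gives what overall?

A: The three forming and breaking bonds have made 57% of their change in bond order on average, with a synchronicity of 0.84 at the transition state. The path runs in one stage.

B: Where on the path does the saddle point stand, then?

A: As to its position, the blind forecast that the transition state would be late does not hold: the transition state is central.

B: Now the energies. By what convention?

A: The convention is this: unless something else is named, an energy here is an electronic energy at M06-2X/def2-TZVP on geometries from B3LYP-D3(BJ)/def2-SVP in the gas phase, and a barrier is counted from the minimum at the reactant end of the path. The product side comes out with a 28.6 kcal/mol reaction energy in electronic energy between the minima at the two ends of the path at M06-2X/def2-TZVP//B3LYP-D3(BJ)/def2-SVP in the gas phase.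

B: And the height of the climb?

A: The computed path has a barrier in electronic energy above the minimum at the reactant end of the path at M06-2X/def2-TZVP//B3LYP-D3(BJ)/def2-SVP in the gas phase that comes to 78.0 kcal/mol. Against that number, the blind forecast of 55.0 kcal/mol for the barrier in electronic energy above the minimum at the reactant end of the path at M06-2X/def2-TZVP//B3LYP-D3(BJ)/def2-SVP in the gas phase was 23.0 kcal/mol too low.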